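How high is the barrier of this step, when I keep seeing several numbers for one saddle point?

Look at the drawing first: `C[S@:5](=[O:9])[S:8][CH2:2]c1cccc(C(F)(F)F)c1>>C[S:5][OH:9].FC(F)(F)c1cccc([CH:2]=[S:8])c1`. S5 carries a methyl group and the oxygen O9, and it is bonded to S8. S8 sits on C2, and C2 bears the hydrogen H2 and an aryl ring with a trifluoromethyl group in the meta position. Reading across the arrow, H2-O9 forms, H2-C2 breaks and S8-S5 breaks; C2-S8 rises to a double bond and S5-O9 drops to a single bond. At the transition state the reacting atoms form a ring of five atoms.

The step drawn here, read from left to right, is a syn elimination of a thiosulfinate over five centres, giving a thiocarbonyl compound and a sulfenic acid.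

The forecaster reasoned that the benzylic position and conjugation of the aryl ring with the emerging carbon-sulfur double bond would lower the barrier. The forecaster reasoned that the weak sulfur-sulfur bond would make the heavy-atom cleavage easier. For the whole step, the forecaster reasoned that a strong carbon-hydrogen bond and a weak sulfur-sulfur bond would be traded for a strong oxygen-hydrogen bond and a weak carbon-sulfur pi bond. The step should end uphill on electronic energy, with conjugation to the ring keeping it from being worse.

Now for numbers: here the level is ωB97M-V/def2-TZVP//B3LYP-D3(BJ)/def2-SVP in the gas phase, energies are told in electronic energy and a barrier is measured from the reactant at its lowest located minimum, save where something else is named. The climb to the saddle point comes out as a 25.6 kcal/mol barrier in electronic energy above the reactant at its lowest located minimum at ωB97M-V/def2-TZVP//B3LYP-D3(BJ)/def2-SVP in the gas phase. The blind forecast of 30.0 kcal/mol for the barrier in electronic energy above the reactant at its lowest located minimum at ωB97M-V/def2-TZVP//B3LYP-D3(BJ)/def2-SVP in the gas phase lies 4.4 kcal/mol over the calculated value.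

That is one number of several, so take the kinds of energy in turn. With zero-point energy included, the same saddle point has a 21.9 kcal/mol barrier in electronic energy with zero-point energy above the reactant at its lowest located minimum at ωB97M-V/def2-TZVP//B3LYP-D3(BJ)/def2-SVP in the gas phase. Enthalpy gives a 21.8 kcal/mol barrier in enthalpy above the reactant at its lowest located minimum at ωB97M-V/def2-TZVP//B3LYP-D3(BJ)/def2-SVP in the gas phase. The harmonic free energy gives a 21.3 kcal/mol barrier in free energy (harmonic, 1 atm) above the reactant at its lowest located minimum at ωB97M-V/def2-TZVP//B3LYP-D3(BJ)/def2-SVP in the gas phase.

The treatment of low modes after Grimme gives each vibration an entropy between that of a harmonic oscillator and that of a free rotor, the softer the vibration the closer to the rotor, while zero-point energy and enthalpy stay harmonic. Treated that way, the step has a 21.6 kcal/mol barrier in free energy (low modes after Grimme, 1 atm) above the reactant at its lowest located minimum at ωB97M-V/def2-TZVP//B3LYP-D3(BJ)/def2-SVP in the gas phase. Turning to the other standard state, the harmonic treatment gives a 21.3 kcal/mol barrier in free energy (harmonic, 1 M) above the reactant at its lowest located minimum at ωB97M-V/def2-TZVP//B3LYP-D3(BJ)/def2-SVP in the gas phase. The treatment after Grimme gives a 21.6 kcal/mol barrier in free energy (low modes after Grimme, 1 M) above the reactant at its lowest located minimum at ωB97M-V/def2-TZVP//B3LYP-D3(BJ)/def2-SVP in the gas phase.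

Where does the step lead? The path ends with a 14.9 kcal/mol reaction energy in electronic energy between the minima at the two ends of the path at ωB97M-V/def2-TZVP//B3LYP-D3(BJ)/def2-SVP in the gas phase. The same two minima also show a 3.7 kcal/mol reaction energy in electronic energy between the minima at the two ends of the path at B3LYP-D3(BJ)/def2-SVP in the gas phase. The two products show a 19.6 kcal/mol reaction energy in electronic energy between the separate, relaxed molecules of the two sides at ωB97M-V/def2-TZVP//B3LYP-D3(BJ)/def2-SVP in the gas phase. The blind forecast of 9.0 kcal/mol for the reaction energy in electronic energy between the separate, relaxed molecules of the two sides at ωB97M-V/def2-TZVP//B3LYP-D3(BJ)/def2-SVP in the gas phase lies 10.6 kcal/mol under the calculated value.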